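The question: which bonds change when the two molecules of this reaction combine, and how does the barrier of the step stand among the steps of its class? In `COC(=O)C[N+:7](=[CH2:1])[O-:8]`, N7 carries a formal positive charge and three groups: C1, a methylene end joined to it by a double bond; O8, joined by a single bond and carrying a formal negative charge; and a methylene carbon that leads on to a methyl ester. In `C[C:4]#[CH:9]`, the triple bond C4-C9 has a methyl group on C4 and a hydrogen on C9. With its labels, the whole reaction is `COC(=O)C[N+:7](=[CH2:1])[O-:8].C[C:4]#[CH:9]>>COC(=O)C[N:7]1[CH2:1][C:4](C)=[CH:9][O:8]1`. The step drawn here, read from left to right, is a 1,3-dipolar cycloaddition of a nitrone to an alkyne.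

Two bonds form in this step, C1-C4 and O8-C9. The carbon end of the nitrone thus joins the alkyne carbon that bears the methyl group, and the oxygen end joins the alkyne carbon that bears the hydrogen. C1-N7 drops to a single bond, and C4-C9 drops from a triple to a double bond. N7-O8 is drawn as a single bond on both sides of the arrow. The ester group stands one carbon away from N7 and is drawn unchanged. At the saddle point the reacting atoms form a ring of five atoms.

The product `COC(=O)C[N:7]1[CH2:1][C:4](C)=[CH:9][O:8]1` holds a new five-membered ring of N7, C1, C4, C9 and O8, and it carries no formal charges. C4 keeps its methyl group, C9 its hydrogen, and N7 its ester side chain.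

Gas phase, electronic energies, barriers from the separated molecules; the geometries come from B3LYP-D3(BJ)/def2-SVP. This step's barrier reads 7.6 kcal/mol at B3LYP-D3(BJ)/def2-SVP and 13.3 kcal/mol at ωB97M-V/def2-TZVP, a move by +5.7 kcal/mol. Among the 194 steps of its class computed alike the median move is +4.8 kcal/mol; between +3.5 kcal/mol and +5.6 kcal/mol lie eight of ten: this step lies over the upper end of that span. For a next step of this class computed alike: add the class's median to the barrier at B3LYP-D3(BJ)/def2-SVP and allow for 1.3 kcal/mol: so near the sum came to the barrier at ωB97M-V/def2-TZVP in eight of ten or more of these steps. Held against this step: the sum, 12.4 kcal/mol, lies 0.9 kcal/mol from the barrier at ωB97M-V/def2-TZVP, 13.3 kcal/mol: inside the allowance.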